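Notes to self on the amino shift that closes an aziridine. Start with the drawing, `N[CH:7](C/[N:2]=[CH:5]/O)[NH2:4]>>N[CH:7]1C[N:2]1[CH:5](O)[NH2:4]`. In the reactant `N[CH:7]([NH2:4])C/[N:2]=[CH:5]/O`, C7 is a carbon that carries two amino groups, one of them N4, plus one hydrogen. A single methylene group links C7 to the imine nitrogen N2. N2 is double-bonded to C5, and C5 carries a hydroxyl group and a hydrogen. In the product `[NH2:4][CH:5](O)[N:2]1C[CH:7]1N`, N2 sits in a three-membered ring with C7 and the methylene carbon, and C5 hangs outside that ring with the hydroxyl group and N4 on it.

So the bookkeeping is this. N4-C5 forms and C7-N2 forms. C7-N4 breaks. C5-N2 drops to a single bond. The reacting atoms C7, N4, C5 and N2 form a ring of four atoms at the transition state.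

What would one say from the structures alone? The forecaster reasoned that the amino group staying on C7 could push its lone pair toward C7 as N4 departs. It reasoned that this help should make the loss of N4 the leading event, so that C7-N4 would change before N4-C5. The forecaster pictured one saddle point but a path in two stages: cleavage was expected to fill the opening stage, and the two new bonds to nitrogen should be completed in the closing one. The forecaster thought the product would lie above the reactant in energy, so the transition state should be late. For the height of the barrier, the forecaster argued that the four-membered array, the small ring and gas-phase charge separation should each cost energy.

Now the calculation. Two conventions to pin down at the outset: energies are given in electronic energy at B3LYP-D3(BJ)/def2-SVP in the gas phase, unless something else is named, and a barrier is counted from the minimum at the reactant end of the path; and by bond order is meant the Wiberg bond order in the IAO basis, by charge the IAO charge.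

Where do the three bonds stand at the start of the stretch? Look at the distance from N4 to C5 against the bond from N4 to C7: 1% into the stretch of the path in which the bonds change, the electronic energy at B3LYP-D3(BJ)/def2-SVP in the gas phase stands at 19.3 kcal/mol above the minimum at the reactant end of the path; N4-C5 is 2.20 Å long (bond order 0.15), C7-N2 is 2.43 Å long (0.01), C7-N4 is 1.47 Å long (0.98).

Next question: where is the top, and how high is it? In the calculation, the transition state comes at 50% of the stretch of the path in which the bonds change. The saddle point has a barrier in electronic energy above the minimum at the reactant end of the path at B3LYP-D3(BJ)/def2-SVP in the gas phase that comes to 59.6 kcal/mol. Single points on the same geometries give a barrier in electronic energy above the minimum at the reactant end of the path at ωB97M-V/def2-TZVP//B3LYP-D3(BJ)/def2-SVP in the gas phase that comes to 61.0 kcal/mol. On the height, the blind forecast of 40.0 kcal/mol for the barrier in electronic energy above the minimum at the reactant end of the path at B3LYP-D3(BJ)/def2-SVP in the gas phase was 19.6 kcal/mol too low. The blind forecast that the transition state would be late holds: judged by how far the bond changes have come, the transition state is late.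

Past the top, the thing to watch is the ring closure, the contact between N2 and C7: 76% into the stretch of the path in which the bonds change, the electronic energy at B3LYP-D3(BJ)/def2-SVP in the gas phase stands at 50.3 kcal/mol above the minimum at the reactant end of the path; N4-C5 is 1.47 Å long (bond order 0.98), C7-N2 is 2.16 Å long (0.47), C7-N4 is 2.84 Å long (0.02).

How do the bonds line up in sequence? For the ring-closing bond against the bond to the migrating nitrogen, along the path N4-C5 changes before C7-N2. Set against the breaking bond, along the path C7-N2 lags behind C7-N4. As to the pair at N4 itself, the blind forecast that C7-N4 would change before N4-C5 along the path has the numbers leaning against it: at the start of the stretch they put N4-C5 ahead, though not by enough on every measure for a firm call. Concerning the outline of the path, the forecast that the path would run in two stages does not hold: the path has a single stage.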